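What could the forecaster see, and what not? It saw the structures, the bonds that change, the method and the medium. It saw no number of the calculation. I put myself in the same seat and read the drawing.

The reactant is `[H]/N=[C:4](/C)[C:5](C)=[C:6](N)[NH2:2]`. I note what is bonded to what. C4 is the imine carbon and carries a methyl group. C5 is bonded to C4 and also carries a methyl group. C5 and C6 share a double bond. C6 carries two amino groups, and one of these is N2.

The products are `C[C:5]#[C:6]N` and `[H]/N=[C:4](/C)[NH2:2]`. I compare the two sides. C4-N2 forms. C5-C4 breaks. C6-N2 breaks. C6-C5 is drawn double in the reactant and triple in the product. The reacting atoms C4, C5, C6 and N2 make a ring of four at the saddle point. One molecule stands on the reactant side, two on the product side.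

Now the forecast. The forecaster reasoned that a rearrangement around four centres should be difficult, since the orbitals could not all overlap favourably at once. It reasoned that the reactant would hold conjugation between the imine and the diaminated double bond, and that giving this up should cost energy. The forecaster concluded that the products should lie above the reactant and that the barrier should be very high. The forecaster inferred that the transition state would therefore be late. It expected C5-C4 to be essentially broken there, and it expected C6-N2 to be much stretched, with the amino group largely handed over.

I hold that, and turn to the geometry. The calculation gives C4-N2 at 1.56 Å and C5-C4 at 1.62 Å and C6-N2 at 2.14 Å at the transition state.

Lengths alone do not say how much of each bond remains. I need bond orders, and one convention: by bond order is meant the Wiberg bond order in the IAO basis, by charge the IAO charge, at B3LYP-D3(BJ)/def2-SVP on the data set's geometries. The calculation gives a C4-N2 bond order of 0.83 at the transition state and a C5-C4 bond order of 0.76. For the other breaking bond it gives a C6-N2 bond order of 0.30. For the carbon-carbon multiple bond it gives a C6-C5 bond order of 1.91.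

How far has each bond come? On the forming bond: C4-N2 has made 71% of its change in bond order. On the two breaking bonds: C5-C4 has made 23% of its change in bond order, and C6-N2 has made 74% of its change in bond order. I set the pairs side by side: at the transition state, C6-N2 is further along than C5-C4, and at the transition state, C6-N2 and C4-N2 are about equally far along. Over the ring: the three forming and breaking bonds have made 56% of their change in bond order on average at the transition state.

Where does the charge sit in this ring? The calculation gives a charge of -0.52 e on N2 and a charge of 0.27 e on C4.

Now I need energies, and I fix what they mean: what follows is electronic energy at B3LYP-D3/TZVP in the gas phase wherever nothing else is named, with each barrier counted from the reactant as the data set optimised it on its own. The energies are the RGD1 data set's own, at B3LYP-D3/TZVP; the set assigned the saddle point to this reaction with a trained classifier and reports no path followed from it at a DFT level; bond orders and charges are ours, at B3LYP-D3(BJ)/def2-SVP on the data set's geometries. The calculation gives an 83.7 kcal/mol barrier in electronic energy at B3LYP-D3/TZVP in the gas phase (above the reactant as the data set optimised it on its own). Between the two sides it gives a reaction energy of 33.6 kcal/mol in electronic energy at B3LYP-D3/TZVP in the gas phase (between the molecules of the two sides, each as the data set optimised it on its own). For the way back it gives a reverse barrier of 50.0 kcal/mol in electronic energy at B3LYP-D3/TZVP in the gas phase (above the separate products, each as the data set optimised it on its own).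

Now the verdicts, item by item. On the height: the blind forecast of 58.0 kcal/mol for the barrier in electronic energy at B3LYP-D3/TZVP in the gas phase (above the reactant as the data set optimised it on its own) came out 25.7 kcal/mol too low. On the look of the saddle point: the blind forecast that the transition state would be late does not hold: the transition state is central. On the carbon-carbon bond that breaks: the blind forecast of 2.05 Å for C5-C4 at the transition state came out 0.43 Å too long. On the carbon-nitrogen bond that breaks: the forecast of 1.95 Å for C6-N2 came out 0.19 Å too short.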